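`C[N+:4](=[CH2:1])[C-:5](C(F)(F)F)[C:7](C(F)(F)F)=[O:9]`

The one bond to make is C1-O9, and the whole step is this: `C[N+:4](=[CH2:1])[C-:5](C(F)(F)F)[C:7](C(F)(F)F)=[O:9]>>C[N:4]1[CH2:1][O:9][C:7](C(F)(F)F)=[C:5]1C(F)(F)F`. Nothing has to be broken outright. N4-C1 drops to a single bond, C7-O9 drops to a single bond, and C5-C7 rises to a double bond. As drawn, from left to right, this step is a ring closure of an acyl azomethine ylide to a 4-oxazoline.

Now the drawing, read like any starting material. C1 is a methylene end on N4, which also carries a methyl group. N4 is bonded to C5, C5 is bonded to C7, and O9 is the carbonyl oxygen on C7, so joining C1 to O9 closes a ring. C5 and C7 each carry a trifluoromethyl group. As drawn, N4 has a formal plus charge and C5 a formal minus charge, and the product has neither. The product is a five-membered ring.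

Three things are open. How high is the climb to the saddle point? How far does that figure move when the structures stay put and only the method changes? And where does the step end up?

Start with one working figure. Unless the sentence names something else, read every energy as electronic energy at ωB97M-V/def2-TZVP on geometries from B3LYP-D3(BJ)/def2-SVP in the gas phase and every barrier as measured from the reactant at its lowest located minimum. Counted that way, the ring closure has a barrier of 3.3 kcal/mol in electronic energy above the reactant at its lowest located minimum at ωB97M-V/def2-TZVP//B3LYP-D3(BJ)/def2-SVP in the gas phase.

That is one number for one saddle point, and the next thing to check is what other methods make of the very same structures. Keeping the structures of the saddle point and of the minima on both sides as B3LYP-D3(BJ)/def2-SVP gave them, the barrier in electronic energy above the reactant at its lowest located minimum in the gas phase is 5.9 kcal/mol at B3LYP-D3(BJ)/def2-SVP, 4.8 kcal/mol at B3LYP-D3(BJ)/6-31G(d), 6.2 kcal/mol at M06-2X/def2-TZVP, 3.1 kcal/mol at PBE0-D3(BJ)/def2-TZVP and 3.3 kcal/mol at ωB97M-V/def2-TZVP.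

Now each method goes against the one that produced the geometries. Taking the comparisons in turn, from B3LYP-D3(BJ)/def2-SVP to B3LYP-D3(BJ)/6-31G(d)//B3LYP-D3(BJ)/def2-SVP the barrier, counted from the reactant at its lowest located minimum, falls by 1.1 kcal/mol; both barriers are in electronic energy in the gas phase. Next, from B3LYP-D3(BJ)/def2-SVP to M06-2X/def2-TZVP//B3LYP-D3(BJ)/def2-SVP the barrier, counted from the reactant at its lowest located minimum, moves by 0.3 kcal/mol: the two values count as about the same; both barriers are in electronic energy in the gas phase. And for the third method, from B3LYP-D3(BJ)/def2-SVP to PBE0-D3(BJ)/def2-TZVP//B3LYP-D3(BJ)/def2-SVP the barrier, counted from the reactant at its lowest located minimum, falls by 2.8 kcal/mol; both barriers are in electronic energy in the gas phase.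

That leaves the question of where the step ends. The ring closure comes with a -13.6 kcal/mol reaction energy in electronic energy between the minima at the two ends of the path at ωB97M-V/def2-TZVP//B3LYP-D3(BJ)/def2-SVP in the gas phase. The geometry method returns a -7.5 kcal/mol reaction energy in electronic energy between the minima at the two ends of the path at B3LYP-D3(BJ)/def2-SVP in the gas phase.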